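On seeing `[N-:4]=[N+:3]=[O:5].C1CC1[CH:9]=[CH2:1]>>C1CC1[C@@H:9]1[O:5][N:3]=[N:4][CH2:1]1`, the forecaster thought that the left-hand molecule would be a poor dipole.

As drawn, from left to right, this step is a 1,3-dipolar cycloaddition of nitrous oxide to an alkene.

Partner A is `[N-:4]=[N+:3]=[O:5]`, which bears N3, N4 and O5, and partner B is `[CH2:1]=[CH:9]C1CC1`, which bears C1 and C9.

Before trusting any thought about this step, a sceptic asks what the drawing itself settles. N3 stands in the middle of partner A, with N4 on one end and O5 on the other. N4 carries the formal negative charge and N3 the formal positive one. In partner B, C1 is the methylene end of the double bond, and C9 bears the cyclopropyl ring. Two bonds form, O5-C9 and N4-C1, and they close a five-membered ring of C9, O5, N3, N4 and C1. The double bond C9-C1 drops to a single bond, and so does O5-N3. The three-membered ring stays on C9 as drawn.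

The drawing settles nothing beyond that, so everything else here is inference. What did the forecaster make of the energy? The forecaster reasoned that the orbitals of partner A would be low-lying and tightly held. It expected partner A to gain little from any partner and to bend substantially on the way to the transition state. The barrier should pay for bending the linear dipole and distorting the alkene, and it should also suffer from a weak frontier-orbital match. The forecaster guessed a figure for that barrier from these costs.

What of the two contacts? The cyclopropyl group was thought to act as a donor through its bent bonds. That group should stabilise developing positive character at C9. The forecaster took N4 for the nucleophilic end, probably wrongly, since in nitrous oxide that end is usually the oxygen, and reasoned that N4 would attack C1, and that O5 would approach the carbon best able to bear partial positive charge. The forecaster concluded that N4-C1 would be noticeably more advanced than O5-C9, and it guessed a length for each of them. Where on the path should the saddle point lie? The forecaster reasoned that the step would be strongly exothermic, and that the barrier and the two long bonds would place the transition state in the central region.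

Each of these claims needs its own number, and every number needs a stated basis. The basis is this: unless something else is named, barriers are counted from the separated molecules and given in electronic energy, in the gas phase, at ωB97M-V/def2-TZVP//B3LYP-D3(BJ)/def2-SVP.

What separates the two ends of the step? Between them lies a reaction energy of -12.9 kcal/mol between the separate, relaxed molecules of the two sides, in electronic energy at ωB97M-V/def2-TZVP//B3LYP-D3(BJ)/def2-SVP in the gas phase.

How high is the climb? One figure is a barrier of 22.4 kcal/mol above the separated molecules, in electronic energy at B3LYP-D3(BJ)/def2-SVP in the gas phase. The figure to judge by is a barrier of 27.8 kcal/mol above the separated molecules, in electronic energy at ωB97M-V/def2-TZVP//B3LYP-D3(BJ)/def2-SVP in the gas phase. The blind forecast of 25.0 kcal/mol for the barrier in electronic energy above the separated molecules at ωB97M-V/def2-TZVP//B3LYP-D3(BJ)/def2-SVP in the gas phase was 2.8 kcal/mol too low.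

Does the path pause anywhere on the way up? The path runs in one stage.

What does the climb pay for, partner by partner? The 35.0 kcal/mol of electronic energy to distort partner A, the 8.1 kcal/mol of electronic energy to distort partner B and the electronic interaction energy of -20.7 kcal/mol between them add up to the barrier of 22.4 kcal/mol in electronic energy above the separated molecules at B3LYP-D3(BJ)/def2-SVP in the gas phase. The electronic distortion energy of partner B at B3LYP-D3(BJ)/def2-SVP in the gas phase, 8.1 kcal/mol, is smaller than that of partner A, 35.0 kcal/mol.

Which frontier pairing lies closer in energy? The gap from the HOMO of partner B to the LUMO of partner A at B3LYP-D3(BJ)/def2-SVP, 6.1 eV, is smaller than the gap from the HOMO of partner A to the LUMO of partner B at B3LYP-D3(BJ)/def2-SVP, 9.7 eV.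

Now the geometry, one contact at a time, beginning at the oxygen end. The optimised saddle point has O5-C9 at 2.15 Å at the transition state. The forecast of 2.40 Å for O5-C9 was 0.25 Å too long.

The nitrogen end comes next, with N4-C1 at 1.97 Å. The forecast of 2.15 Å for N4-C1 was 0.18 Å too long.

What do these contacts have to reach? The closed ring has O5-C9 at 1.45 Å at the product end of the path and N4-C1 at 1.47 Å.

A distance is still only a distance, and the sceptic wants to know how much bonding it carries. The measure needs a definition: by bond order is meant the Wiberg bond order in the IAO basis, by charge the IAO charge, at B3LYP-D3(BJ)/def2-SVP. For the two new contacts, the bond order of N4-C1 at the transition state, 0.47, is larger than that of O5-C9, 0.30. The bonds of the two partners stand at an O5-N3 bond order of 1.39 at the transition state, a C9-C1 bond order of 1.46 and an N4-N3 bond order of 2.07.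

How far has each new bond come on its way to the product? Here O5-C9 has made 33% of its change in bond order, and N4-C1 has made 47% of its change in bond order. Across the pair, the two forming bonds have made 40% of their change in bond order on average. The same structure has a synchronicity of 0.82 at the transition state.

The blind forecast that the transition state would be central holds: the transition state is central.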